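How far along its path does the saddle point of this step lie, and does the step stand with the others of its class?

Let us begin with what the drawing shows at the reacting atoms, in the reaction as drawn: `CC(=O)OC[C@@H]1[C@@H](C)[C@@:6]2(C)[N:4]=[N:2][C@@H:7]1[N:1]=[N:9]2>>CC(=O)OC[C@@H]1[C@@H](C)[C:6](C)=[N:4][N:2]=[CH:7]1.[N:1]#[N:9]`. The reactant, `CC(=O)OC[C@H]1[C@H:7]2[N:1]=[N:9][C@:6](C)([N:4]=[N:2]2)[C@@H]1C`, has two bridgeheads, C6 and C7. C6 carries a methyl group. C7 carries a hydrogen. Three bridges of two atoms each join these bridgeheads. In one bridge, N4 sits on C6 and N2 sits on C7, and the two nitrogens are joined by a double bond. In the second, N9 sits on C6 and N1 sits on C7, and these two nitrogens are also joined by a double bond. The third bridge is made of two ring carbons, which carry no labels, and each of them bears a hydrogen and one further group. The ring carbon next to C6 bears a methyl group. The ring carbon next to C7 bears an acetoxymethyl group, a methylene whose oxygen belongs to an acetate ester. So each bridgehead has a branched carbon as its neighbour, and the ester group stands two atoms out from the ring carbon that holds it.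

As drawn, from left to right, this step is a retro-Diels-Alder loss of dinitrogen from the bicyclic adduct of an azine and an alkene.

Now read the step from left to right. Two bonds break: C6-N9 and N1-C7. N1 and N9 leave the bicycle as `[N:1]#[N:9]`, and the drawing turns N9-N1 from a double bond into a triple bond. What stays behind is `CC(=O)OC[C@H]1[CH:7]=[N:2][N:4]=[C:6](C)[C@@H]1C`. The other nitrogen bridge changes its drawn bonds as well: C6-N4 rises to a double bond, C7-N2 rises to a double bond, and N2-N4 drops to a single bond. The product holds one six-membered ring of four carbons and two nitrogens. C6 still carries its methyl group, and C7 still carries its hydrogen. The carbon bridge keeps its methyl group and its acetoxymethyl group, and the ester group is drawn alike on both sides of the arrow.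

A bond's progress is the share made of its change in Wiberg bond order from end to end of the path; the energies, electronic, in the gas phase, at B3LYP-D3(BJ)/def2-SVP, count from the minimum at the reactant end of the path. 10.1 kcal/mol up to the saddle point, -31.6 kcal/mol from end to end of the path. The saddle point in numbers: C6-N9 1.83 Å (bond order 0.54) and N1-C7 1.81 Å (bond order 0.57). There the two breaking bonds have come 43% of their way on the mean; in its class, 376 steps computed alike, the median is 39% and eight of ten lie between 36% and 42%: this step lies at the upper edge of that span, within a point of its end. Up to a reaction energy of -35.3 kcal/mol, their median, these steps make up the more downhill half, with saddle points at a median of 38%; the other half at 39%: within a point of each other: in this class the two halves do not part; this step is of the less downhill half. Its class beside two others computed alike, in the order of their median reaction energies; each gives that median and the median of how far the bonds have come at the saddle points: this step's class, 376 steps: -35.3 kcal/mol, 39%; an uncatalysed four-centre hydrosilylation of an imine, 48 steps: -28.6 kcal/mol, 46%; a loss of carbon dioxide from a 1,3,4-oxadiazol-2(3H)-one to a nitrile imine, 98 steps: +38.4 kcal/mol, 69%. On a next step of this step's class allow for 3 points to either side of the class's median: eight of ten or more of its steps lie within that.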